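How high is the barrier of this step, and which of all the numbers people quote is the barrier?

Let us start with what the drawing shows: `CO[C:1]([CH:3]=[CH2:6])=[CH2:4].N#C[C:9](C#N)=[CH2:2]>>CO[C:1]1=[CH:3][CH2:6][C:9](C#N)(C#N)[CH2:2][CH2:4]1`. In `[CH2:6]=[CH:3][C:1](=[CH2:4])OC` a methoxy group sits on C1, and C1 carries the methylene end C4. C1 is also joined to C3, and C3 carries the second methylene end C6. In `[CH2:2]=[C:9](C#N)C#N` two cyano groups sit on C9, and C9 carries the methylene end C2. Reading across the arrow, C6-C9 forms and C4-C2 forms. C1-C4, C6-C3 and C9-C2 each drop to a single bond, and C3-C1 rises to a double bond. The product holds a six-membered ring, with the methoxy group still on C1 and both cyano groups still on C9.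

The step drawn here, read from left to right, is a Diels-Alder reaction.

Before any calculation, a forecaster looked at these structures alone. The forecaster reasoned that the methoxy group should raise the donor orbital of its molecule. It reasoned that the two cyano groups should lower the acceptor orbital of theirs. The small gap between those orbitals should give a low barrier for two neutral partners. The forecaster reasoned that turning two pi bonds into two single bonds in a new ring should release much energy. It reasoned that the lost conjugation should be partly repaid by the enol-ether conjugation of the product and, mistakenly, by the cyano groups on the new quaternary carbon, which is saturated and so cuts them off from conjugation.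

Now for the numbers, and first the convention behind them. Here the level is ωB97M-V/def2-TZVP//B3LYP-D3(BJ)/def2-SVP in the gas phase, energies are told in electronic energy and a barrier is measured from the separated molecules, save where something else is named. On that footing the calculation arrives at a 10.1 kcal/mol barrier at ωB97M-V/def2-TZVP//B3LYP-D3(BJ)/def2-SVP in the gas phase, in electronic energy, above the separated molecules. The blind forecast of 10.0 kcal/mol for the barrier in electronic energy above the separated molecules at ωB97M-V/def2-TZVP//B3LYP-D3(BJ)/def2-SVP in the gas phase lies 0.1 kcal/mol under the calculated value and counts as a hit.

That is only the first rung of a ladder, since the same saddle point can be described by several kinds of energy. Next comes an 11.8 kcal/mol barrier at ωB97M-V/def2-TZVP//B3LYP-D3(BJ)/def2-SVP in the gas phase, in electronic energy with zero-point energy, above the separated molecules.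

The enthalpy of activation is the difference in heat content between the transition state and the starting point, with vibrational and thermal motion included along with a pressure-volume term.

For this step that rung is an 11.3 kcal/mol barrier at ωB97M-V/def2-TZVP//B3LYP-D3(BJ)/def2-SVP in the gas phase, in enthalpy, above the separated molecules. Free energy comes next, with a 24.5 kcal/mol barrier at ωB97M-V/def2-TZVP//B3LYP-D3(BJ)/def2-SVP in the gas phase, in free energy (harmonic, 1 atm), above the separated molecules. The low modes get their own treatment in a 25.0 kcal/mol barrier at ωB97M-V/def2-TZVP//B3LYP-D3(BJ)/def2-SVP in the gas phase, in free energy (low modes after Grimme, 1 atm), above the separated molecules. A new standard state brings a 22.6 kcal/mol barrier at ωB97M-V/def2-TZVP//B3LYP-D3(BJ)/def2-SVP in the gas phase, in free energy (harmonic, 1 M), above the separated molecules. The final rung is a 23.1 kcal/mol barrier at ωB97M-V/def2-TZVP//B3LYP-D3(BJ)/def2-SVP in the gas phase, in free energy (low modes after Grimme, 1 M), above the separated molecules.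

Every rung so far starts its count from the separated molecules. The two partners can also form a complex first, and the count can start there. From that minimum the calculation has a 10.2 kcal/mol barrier at ωB97M-V/def2-TZVP//B3LYP-D3(BJ)/def2-SVP in the gas phase, in electronic energy, above the complex of the two partners. The final rung, recounted from the same minimum, is a 12.5 kcal/mol barrier at ωB97M-V/def2-TZVP//B3LYP-D3(BJ)/def2-SVP in the gas phase, in free energy (low modes after Grimme, 1 M), above the complex of the two partners.

What remains is where the step leads. The path ends with a -43.4 kcal/mol reaction energy at ωB97M-V/def2-TZVP//B3LYP-D3(BJ)/def2-SVP in the gas phase, in electronic energy, between the minima at the two ends of the path. Beside it stands a -38.1 kcal/mol reaction energy at B3LYP-D3(BJ)/def2-SVP in the gas phase, in electronic energy, between the minima at the two ends of the path. The calculation also has a -48.6 kcal/mol reaction energy at ωB97M-V/def2-TZVP//B3LYP-D3(BJ)/def2-SVP in the gas phase, in electronic energy, between the separate, relaxed molecules of the two sides. On the energy of the whole step, the blind forecast of -40.0 kcal/mol for the reaction energy in electronic energy between the separate, relaxed molecules of the two sides at ωB97M-V/def2-TZVP//B3LYP-D3(BJ)/def2-SVP in the gas phase lies 8.6 kcal/mol over the calculated value.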